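`CC(C)/[CH:1]=[S+:5]/[O-:9].CC(=O)[C:2](C)=[CH2:7]`

What stays the same in both reactions is the partner `CC(C)/[CH:1]=[S+:5]/[O-:9]`, with C1 doubly bonded to S5 and O9 attached to S5. The other molecule also keeps its skeleton in both: a methylene end, C7, joined by a double bond to C2, and a methyl group on C2. The acetyl reaction is drawn as `CC(C)/[CH:1]=[S+:5]/[O-:9].CC(=O)[C:2](C)=[CH2:7]>>CC(=O)[C@:2]1(C)[O:9][S:5][C@@H:1](C(C)C)[CH2:7]1`, and the formyl reaction as `CC(C)/[CH:1]=[S+:5]/[O-:9].C[C:2](C=O)=[CH2:7]>>CC(C)[C@H:1]1[S:5][O:9][C@:2](C)(C=O)[CH2:7]1`. In each, two bonds form, C1-C7 and O9-C2. C1-S5 drops to a single bond, and C7-C2 drops to a single bond. The atoms C1, S5, O9, C2 and C7 then make up a ring of five atoms in the product.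

One thing differs: the group on C2, acetyl in one reaction and formyl in the other. Where does that change sit? C2 gains a bond in this step, and the varied group is attached directly to it. The change therefore stands on a reacting atom, and a careful reader has several things to establish. Does the barrier respond at all, and in which direction? Does the bond at the varied carbon respond? Does the bond at the methylene end? Does the step end in a different place?

The barrier comes first, and it needs a stated convention: unless something else is named, an energy here is an electronic energy at ωB97M-V/def2-TZVP on geometries from B3LYP-D3(BJ)/def2-SVP in the gas phase, and a barrier is counted from the separated molecules. Each member's transition state is the exo one; the endo paths are not compared here. In the calculation, going from the formyl member to the acetyl member lowers the barrier in electronic energy above the separated molecules at ωB97M-V/def2-TZVP//B3LYP-D3(BJ)/def2-SVP in the gas phase by 1.9 kcal/mol, from 15.7 kcal/mol to 13.8 kcal/mol.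

That number is a difference between two energies; its place in the structure has still to be found. Each transition state has to be examined by itself, one bond at a time. The group stands on C2. The bond to ask about next is O9-C2, and then C1-C7. For the bonds and atoms, charges are IAO charges and bond orders are Wiberg bond orders in the IAO basis, at B3LYP-D3(BJ)/def2-SVP.

Which of the two forming bonds has come further in the acetyl reaction? In the optimised structure, at the transition state of the acetyl member, O9-C2 is less advanced than C1-C7. And in the formyl reaction? There, at the transition state of the formyl member, O9-C2 is less advanced than C1-C7.

Two bonds compared within one structure leave open where the saddle point lies along the path. Where does it lie? The transition state is early in both members.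

What about the mean progress of the forming bonds, the charges on the reacting atoms, and how evenly the bonds change? On these counts, the two members are about the same in the mean share of their change in bond order that the two forming bonds have made, the charge on C1, the charge on O9, the charge on C7, the charge on C2 and the synchronicity, all at the transition state.

Where does each step end? At the far side of the path, the reaction energy in electronic energy between the separate, relaxed molecules of the two sides at ωB97M-V/def2-TZVP//B3LYP-D3(BJ)/def2-SVP in the gas phase for the acetyl member, -38.1 kcal/mol, is lower than that for the formyl member, -35.5 kcal/mol.

One check remains, because every barrier so far came from a single treatment of the energy. What do the barriers look like with the method that produced the geometries? For those, the barrier in electronic energy above the separated molecules at B3LYP-D3(BJ)/def2-SVP in the gas phase for the formyl member, 3.9 kcal/mol, is higher than that for the acetyl member, 2.1 kcal/mol.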